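How close can anyone come to this reaction with nothing but the drawn structures in hand?

Let us begin with what the forecaster could see, and what it could not. It saw the structures, the bonds that change, the level, the medium and what was asked. It saw no number of the calculation. The reaction as drawn is `C[CH2:6][OH:3].N/[CH:4]=[CH:8]\N>>C[CH2:6][CH:4](N)[CH:8](N)[OH:3]`. Read the drawing slowly with me. Partner A is `C[CH2:6][OH:3]`, which bears O3 and C6, and partner B is `N/[CH:4]=[CH:8]\N`, which bears C4 and C8. On the first of these molecules, C6 is bonded to O3, and O3 carries a hydrogen. On the second, C4 and C8 are joined by a double bond, and each of the two carbons carries an amino group. Compare the two sides of the arrow. C6-C4 forms, O3-C8 forms, C6-O3 breaks, and C8-C4 drops to a single bond.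

Now follow the reasoning that came from this drawing. The forecaster pictured one cyclic transition state built from C6, O3, C8 and C4. It thought that such a thermally forbidden geometry would weigh on the barrier whatever the substituents. The forecaster reasoned that the two amino groups would make the alkene strongly nucleophilic at carbon and would help the step along. It judged that the strong carbon-oxygen bond at a primary carbon would still resist breaking. The forecaster argued that the exchange of bonds should run moderately downhill, so the transition state should be central, midway between reactant and product. The forecaster expected C6-O3 to be stretched beyond O3-C8 at the transition state, because it pictured oxygen being pushed off C6 by the growing bond to C4 and still loosely engaged at C8.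

With that in mind, you can turn to the calculation. What follows is electronic energy at ωB97M-V/def2-TZVP on geometries from B3LYP-D3(BJ)/def2-SVP in the gas phase wherever nothing else is named, with each barrier counted from the separated molecules. Who pays for the climb? The 46.8 kcal/mol of electronic energy to distort partner A, the 23.2 kcal/mol of electronic energy to distort partner B and the electronic interaction energy of 8.2 kcal/mol between them add up to the barrier of 78.2 kcal/mol in electronic energy above the separated molecules at B3LYP-D3(BJ)/def2-SVP in the gas phase. Between the two partners, the electronic distortion energy of partner A at B3LYP-D3(BJ)/def2-SVP in the gas phase, 46.8 kcal/mol, is larger than that of partner B, 23.2 kcal/mol. For the step at the reference treatment, the calculation gives a barrier of 83.7 kcal/mol in electronic energy above the separated molecules at ωB97M-V/def2-TZVP//B3LYP-D3(BJ)/def2-SVP in the gas phase. The blind forecast of 58.0 kcal/mol for the barrier in electronic energy above the separated molecules at ωB97M-V/def2-TZVP//B3LYP-D3(BJ)/def2-SVP in the gas phase lies 25.7 kcal/mol under the calculated value.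

Next comes the geometry of the summit, which has a single imaginary frequency of 713i cm-1. Take the breaking bond, which starts from a C6-O3 distance of 1.41 Å at the reactant end of the path and stands at a C6-O3 distance of 1.90 Å at the transition state. The forecast of 2.05 Å for C6-O3 is 0.15 Å longer than the calculated value and counts as a hit. The forming bond on oxygen ends at an O3-C8 distance of 1.41 Å at the product end of the path, against an O3-C8 distance of 1.61 Å at the transition state. The forecast of 1.95 Å for O3-C8 is 0.34 Å longer than the calculated value. Side by side, O3-C8 at the transition state, 1.61 Å, is shorter than C6-O3, 1.90 Å. The remaining new bond shows a C6-C4 distance of 2.47 Å at the transition state, and it ends at a C6-C4 distance of 1.54 Å at the product end of the path.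

Now to the electrons, with a word on the terms: charges are IAO charges and bond orders are Wiberg bond orders in the IAO basis, at B3LYP-D3(BJ)/def2-SVP. At the summit the three bonds stand as C6-C4 with a bond order of 0.38 at the transition state, O3-C8 with a bond order of 0.64 and C6-O3 with a bond order of 0.47. At the transition state, C6-C4 is less advanced than O3-C8. On the orbital side, the gap from the HOMO of partner A to the LUMO of partner B at B3LYP-D3(BJ)/def2-SVP, 8.6 eV, is larger than the gap from the HOMO of partner B to the LUMO of partner A at B3LYP-D3(BJ)/def2-SVP, 6.3 eV. As for charge, partner A has given up 0.05 e of charge at the transition state, and partner B has taken up 0.05 e of charge at the transition state. The path itself is simple to describe: along the path the bonds change in one stage. The step has a synchronicity of 0.86 at the transition state. Last comes the position of the summit along the path. The three forming and breaking bonds have made 53% of their change in bond order on average at the transition state. The blind forecast that the transition state would be central holds: the transition state is central.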